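Student: Which bonds change in `C/[N:2]=[N+:8](\C)[N-:3]C1CC1.C1C[CH:4]=[CH:9]O1>>C[N:2]1[N:8](C)[N:3](C2CC2)[C@@H:9]2OCC[C@H:4]12`, and how far is the barrier of this step corrected?

Tutor: Start with the groups on the reacting atoms. In `C/[N:2]=[N+:8](\C)[N-:3]C1CC1`, N2 bears a methyl group and a double bond to N8; N8 bears another methyl group and the formal positive charge; N3 bears the cyclopropyl group and the formal negative charge. In `[CH:4]1=[CH:9]OCC1`, C4 and C9 share the double bond of a five-membered ring: C9 is bonded to the ring oxygen, C4 to a ring methylene group, and each bears one hydrogen.

The step drawn here, read from left to right, is a 1,3-dipolar cycloaddition of an azimine to an alkene.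

Two bonds form: N2-C4 joins one end of the nitrogen chain to the carbon next to the methylene group, and N3-C9 joins the other end to the carbon next to the oxygen. N2-N8 drops to a single bond, and C4-C9 drops to a single bond. The product has a new ring through N2, N8, N3, C9 and C4, fused to the oxygen ring along C4-C9. N8 and N3 are now neutral, C4 bears N2, and C9 bears N3 beside the ring oxygen.

The two barriers are taken from the separated molecules; one level serves throughout, B3LYP-D3(BJ)/def2-SVP in the gas phase, for geometries and harmonic frequencies too; in this class two molecules meet at the saddle point. The energy that vibrations keep at absolute zero, the zero-point energy, differs between starting point and saddle point: that difference is added to the electronic barrier. This step's barrier is 2.3 kcal/mol in electronic energy and 3.8 kcal/mol with zero-point energy: a correction of +1.5 kcal/mol. +1.6 kcal/mol is the median correction over 198 of the class's steps, and +1.2 kcal/mol to +2.0 kcal/mol holds four in five of them; the step told here lies inside that range. Adding 1.6 kcal/mol to the electronic barrier of each of these steps gave the one with zero-point energy to within 0.4 kcal/mol in at least four cases in five: the margin to keep. This step's own sum, 3.9 kcal/mol, misses the computed 3.8 kcal/mol by 0.1 kcal/mol: inside the margin.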